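A: Start with what is drawn in `C[O:3][C@H:7](C#N)[CH3:9]`. C7 is a stereocentre that carries four different groups: the methoxy oxygen O3, a cyano group, the hydrogen H7 and the methyl carbon C9.

B: And the products?

A: They are `C[O+:3]=[C:7]=C=[N-]` and methane, `[CH4:9]`. C7-H7 breaks, C7-C9 breaks, and C9-H7 forms. H7 and C9 both leave from the same carbon, so the reacting atoms C7, H7 and C9 make a ring of three atoms at the transition state. In the drawn product O3-C7 rises to a double bond, as does the bond from C7 to the cyano carbon, and the carbon-nitrogen triple bond drops to a double bond, with a formal positive charge on O3 and a formal negative charge on the nitrogen.

B: What would one expect from the structures alone?

A: The forecaster reasoned that two bonds are given up against only one new bond plus some rearranged pi bonding. It expected the barrier to lie above the range of ordinary pericyclic chemistry.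

B: And the sequence?

A: The forecaster pictured the hydrogen as the mobile partner. It expected the light atom to swing across to the methyl carbon while the heavier carbon-carbon bond would stretch more slowly, so that C7-H7 would change before C7-C9.

B: Where did it put the transition state?

A: The forecaster thought that so costly a step should have a late transition state with methane close to complete. It also expected one continuous run to the products, with no plateau on the way.

B: Then we need conventions for what follows.

A: For the energies, the level is B3LYP-D3(BJ)/def2-SVP in the gas phase and the energies are given in electronic energy, unless something else is named; a barrier is counted from the minimum at the reactant end of the path. For the bonds, by bond order is meant the Wiberg bond order in the IAO basis.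

B: How high is the climb?

A: The calculation gives a barrier of 77.2 kcal/mol in electronic energy above the minimum at the reactant end of the path at B3LYP-D3(BJ)/def2-SVP in the gas phase. Single points on the same geometries give a barrier of 83.2 kcal/mol in electronic energy above the minimum at the reactant end of the path at ωB97M-V/def2-TZVP//B3LYP-D3(BJ)/def2-SVP in the gas phase.

B: And the estimate?

A: On the height, the blind forecast of 85.0 kcal/mol for the barrier in electronic energy above the minimum at the reactant end of the path at B3LYP-D3(BJ)/def2-SVP in the gas phase came out 7.8 kcal/mol too high.

B: Where on the path does the top sit?

A: According to the calculation, the transition state lies at 42% of the stretch of the path in which the bonds change. On its character, the blind forecast that the transition state would be late does not hold: judged by how far the bond changes have come, the transition state is central.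

B: Show me the three-atom ring just past the top. I want to see where H7 stands between its two carbons.

A: In the calculation, at 49% of the stretch of the path in which the bonds change the electronic energy at B3LYP-D3(BJ)/def2-SVP in the gas phase is 75.0 kcal/mol above the minimum at the reactant end of the path, with C9-H7 at 1.22 Å (bond order 0.56), C7-H7 at 1.36 Å (0.38), C7-C9 at 2.31 Å (0.33).

B: Do the two breaking bonds go one after the other?

A: At the top itself, at the transition state, C7-H7 is less advanced than C7-C9. Along the path, C7-C9 reaches half of its change at 41% of the stretch of the path in which the bonds change, while C7-H7 reaches half of its change at 46% of that stretch. On the sequence, the blind forecast that C7-H7 would change before C7-C9 along the path stays open: the calculation does not settle it.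

B: Is there any pause between the top and the product end?

A: On the form of the path, the forecast that the path would run in one stage holds: the path has a single stage.

B: Then look at the product end, at methane and at what remains between C7 and its two former partners.

A: There the calculation shows that at 99% of the stretch of the path in which the bonds change the electronic energy at B3LYP-D3(BJ)/def2-SVP in the gas phase is 61.6 kcal/mol above the minimum at the reactant end of the path, with C9-H7 at 1.10 Å (bond order 0.92), C7-H7 at 2.04 Å (0.05), C7-C9 at 2.80 Å (0.05).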